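`N[c:8]1[n:3][c:1](CO)o[cH:4]1`

One bond has to be made in this step, C1-C4, and no bond of the drawn structure has to be broken. The reactant `N[c:8]1[n:3][c:1](CO)o[cH:4]1` is a five-membered ring that contains one oxygen atom and the nitrogen atom N3. C1 lies between these two heteroatoms and carries the hydroxymethyl group. C8 carries the amino group and is bonded to N3 on one side and to C4 on the other. C4 bears a hydrogen atom and is bonded to the ring oxygen. C1 and C4 are therefore both neighbours of the same oxygen atom, and they have no bond to each other in the reactant. In the product `N[C:8]1=[N:3][C:1]2(CO)O[CH:4]21` they are joined. The new bond C1-C4 closes a three-membered ring of C1, C4 and the oxygen atom, and it closes a four-membered ring of C1, N3, C8 and C4 as well, so the product is bicyclic and its two rings share the new bond. The ring bonds around the new link are redrawn too. In the product C8-N3 is drawn as a double bond, while C1-N3 and C8-C4 are drawn as single bonds. The whole change reads `N[c:8]1[n:3][c:1](CO)o[cH:4]1>>N[C:8]1=[N:3][C:1]2(CO)O[CH:4]21`.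

Three questions are left open by the drawings. How close do C1 and C4 stand at successive places along the path? Where on the path does the transition state lie? How high is the barrier? To follow the new bond a convention is needed: by bond order is meant the Wiberg bond order in the IAO basis, by charge the IAO charge. For the energies, the level is B3LYP-D3(BJ)/def2-SVP in the gas phase and the energies are given in electronic energy, unless something else is named; a barrier is counted from the minimum at the reactant end of the path.

The path is followed from the reactant end, and the quantity to watch is the distance between the two carbon atoms that flank the ring oxygen. Close to the start of the stretch, at 5% of the stretch of the path in which the bonds change the electronic energy at B3LYP-D3(BJ)/def2-SVP in the gas phase is 81.3 kcal/mol above the minimum at the reactant end of the path, with C1-C4 at 1.97 Å (bond order 0.20). The next thing to settle is the place of the saddle point, and the calculation finds that the transition state lies at 19% of the stretch of the path in which the bonds change. Its character is assigned from the progress of the bonds: judged by how far the bond changes have come, the transition state is early. At the saddle point the reacting atoms C1 and C4 form a ring of three atoms with the ring oxygen, which is a spectator, while the bonds that change make up the larger ring of C1, N3, C8 and C4. As to the course of the whole path, the path runs in one stage. For the new bond itself, C1-C4 reaches half of its change at 34% of the stretch of the path in which the bonds change.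

Beyond the saddle point the same distance is examined again, together with the energy that belongs to it. Near the middle of the stretch, at 51% of the stretch of the path in which the bonds change the electronic energy at B3LYP-D3(BJ)/def2-SVP in the gas phase is 77.0 kcal/mol above the minimum at the reactant end of the path, with C1-C4 at 1.70 Å (bond order 0.68).

What remains is the height of the climb. The path's own level yields a barrier in electronic energy above the minimum at the reactant end of the path at B3LYP-D3(BJ)/def2-SVP in the gas phase that comes to 82.6 kcal/mol. A single-point evaluation on the same geometries gives a barrier in electronic energy above the minimum at the reactant end of the path at ωB97M-V/def2-TZVP//B3LYP-D3(BJ)/def2-SVP in the gas phase that comes to 79.3 kcal/mol.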